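As drawn, `C1CC1/[CH:7]=[CH:3]/[CH:1]=[CH2:8].CC(=O)OC[CH:2]=[O:6]>>CC(=O)OC[C@H:2]1[CH2:8][CH:1]=[CH:3][C@@H:7](C2CC2)[O:6]1` brings together two molecules whose reacting atoms carry different groups. In the diene, C7 bears the cyclopropyl group, while C8 at the opposite terminus is a methylene end; C1 and C3 are the two inner carbons. In the aldehyde, the carbonyl carbon C2 bears the acetoxymethyl group, and the carbonyl oxygen O6 is the other reacting atom. The step drawn here, read from left to right, is a hetero-Diels-Alder reaction of a diene with a heterodienophile.

Two bonds must form: C8-C2 forms and C7-O6 forms. C8-C1 drops to a single bond, C3-C7 drops to a single bond, C2-O6 drops to a single bond, and C1-C3 rises to a double bond. The drawn product is a six-membered ring containing O6.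

The saddle point and the minima on both sides were optimised at B3LYP-D3(BJ)/def2-SVP. At that saddle point the reacting atoms form a ring of six atoms, and the arrangement is endo, with the acetoxymethyl group as the reference group. Every other level taken up here is a single point on those geometries. How high is the barrier at the level of the geometry? What becomes of that number when only the energy is taken from another level? Which way does each shift go, and by how much?

The setting, unless another is named: electronic energy, B3LYP-D3(BJ)/def2-SVP, the gas phase, with a barrier measured from the separated molecules. Taking the other levels in turn, one functional after another, in electronic energy in the gas phase, the change from B3LYP-D3(BJ)/def2-SVP to B3LYP/6-31G(d)//B3LYP-D3(BJ)/def2-SVP raises the barrier, counted from the separated molecules, by 7.8 kcal/mol. Next, in electronic energy in the gas phase, the change from B3LYP-D3(BJ)/def2-SVP to PBE0-D3(BJ)/def2-TZVP//B3LYP-D3(BJ)/def2-SVP raises the barrier, counted from the separated molecules, by 1.3 kcal/mol. The remaining level completes the set: in electronic energy in the gas phase, the change from B3LYP-D3(BJ)/def2-SVP to ωB97X-D/def2-SVP//B3LYP-D3(BJ)/def2-SVP raises the barrier, counted from the separated molecules, by 3.1 kcal/mol.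

What are the barriers themselves, with the level of the geometry placed at the head of the same sequence? Written out, the barrier in electronic energy above the separated molecules in the gas phase, always with the saddle point and the minima on both sides as optimised at B3LYP-D3(BJ)/def2-SVP, comes to 13.5 kcal/mol at B3LYP-D3(BJ)/def2-SVP, 21.3 kcal/mol at B3LYP/6-31G(d), 14.8 kcal/mol at PBE0-D3(BJ)/def2-TZVP and 16.6 kcal/mol at ωB97X-D/def2-SVP.

Now the reaction energies, which compare `CC(=O)OC[C@H]1CC=C[C@@H](C2CC2)O1` with the two starting molecules. The calculation arrives at a reaction energy of -26.9 kcal/mol between the separate, relaxed molecules of the two sides, in electronic energy at B3LYP-D3(BJ)/def2-SVP in the gas phase. Next stands a reaction energy of -20.3 kcal/mol between the separate, relaxed molecules of the two sides, in electronic energy at B3LYP/6-31G(d)//B3LYP-D3(BJ)/def2-SVP in the gas phase. Then comes a reaction energy of -30.0 kcal/mol between the separate, relaxed molecules of the two sides, in electronic energy at PBE0-D3(BJ)/def2-TZVP//B3LYP-D3(BJ)/def2-SVP in the gas phase. The set closes with a reaction energy of -33.2 kcal/mol between the separate, relaxed molecules of the two sides, in electronic energy at ωB97X-D/def2-SVP//B3LYP-D3(BJ)/def2-SVP in the gas phase.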